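Start with what the drawings settle, and go no further than they allow. The ketene `CO[C:9](C)=[C:2]=O` and the ketene `C[C:9](Cl)=[C:2]=O` both carry a methyl group on their terminal carbon C9, and both meet the same aldehyde, `[O:4]=[CH:7]C(F)F`, whose carbon C7 bears a difluoromethyl group. The central ketene carbon C2 is bonded to C9 and to its own oxygen, and to nothing else. The one difference is the second group on C9: methoxy in one member, chloro in the other. That group stands directly on an atom that gains a bond. In the reaction `CO[C:9](C)=[C:2]=O.FC(F)[CH:7]=[O:4]>>CO[C@@:9]1(C)[C:2](=O)[O:4][C@@H:7]1C(F)F`, two bonds form, C9-C7 and C2-O4, while C7-O4 and C9-C2 each drop to a single bond. The drawn product is a four-membered ring holding one oxygen.

What could be reasoned from these drawings alone? The forecaster reasoned that the difluoromethyl group would make O4 a poor donor. It argued that the step would then depend on the electrophilicity of C2. The forecaster expected the chloro group to pull density out of the ketene and leave C2 better suited to accept O4. It reasoned that the methoxy lone pair would push density through the ketene onto C2 and blunt the electrophilicity of that carbon. The forecaster expected the chloro member to have the lower barrier, and it guessed a size for the gap between the two.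

The level is ωB97M-V/def2-TZVP//B3LYP-D3(BJ)/def2-SVP in the gas phase and the energies are given in electronic energy, unless something else is named; a barrier is counted from the separated molecules. On the ordering of the two members, the blind forecast that the chloro member would have the lower barrier does not hold: the barrier in electronic energy above the separated molecules at ωB97M-V/def2-TZVP//B3LYP-D3(BJ)/def2-SVP in the gas phase for the methoxy member, 13.7 kcal/mol, is lower than that for the chloro member, 20.1 kcal/mol. The barrier in electronic energy above the separated molecules at ωB97M-V/def2-TZVP//B3LYP-D3(BJ)/def2-SVP in the gas phase of the chloro member lies 6.4 kcal/mol above that of the methoxy member. The blind forecast of 4.0 kcal/mol for the gap by which the chloro member would lie below the other, both barriers taken in electronic energy above the separated molecules at ωB97M-V/def2-TZVP//B3LYP-D3(BJ)/def2-SVP in the gas phase, came out 10.4 kcal/mol too large.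

A barrier alone does not say what a transition state looks like, and the bonds have to be taken one at a time. Bond orders are Wiberg bond orders in the IAO basis, at B3LYP-D3(BJ)/def2-SVP. The changed group stands on C9. How far has C9-C7 come at each saddle point? The share of its change in bond order that C9-C7 has made at the transition state of the methoxy member, 29%, is smaller than that at the transition state of the chloro member, 36%. C2 sits next to C9, and O4 comes from the aldehyde. What of C2-O4? The share of its change in bond order that C2-O4 has made at the transition state of the methoxy member, 22%, and that at the transition state of the chloro member, 24%, are about the same. Each of these figures covers one bond, and a sceptic also wants both forming bonds at once for each member. The two forming bonds have made 25% of their change in bond order on average at the transition state of the methoxy member, while the two forming bonds have made 30% of their change in bond order on average at the transition state of the chloro member. Where on the path do these saddle points stand, then? The transition state is early in both members. How evenly do the bonds change in each member? The synchronicity at the transition state of the methoxy member, 0.87, is larger than that at the transition state of the chloro member, 0.81.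

A barrier also says nothing about the product side. Where does each member end up? The reaction energy in electronic energy between the separate, relaxed molecules of the two sides at ωB97M-V/def2-TZVP//B3LYP-D3(BJ)/def2-SVP in the gas phase for the methoxy member, -47.6 kcal/mol, is lower than that for the chloro member, -42.1 kcal/mol. One question remains, and it concerns the two barriers once more: what do they come to in the energy of the optimised geometries themselves? The barrier in electronic energy above the separated molecules at B3LYP-D3(BJ)/def2-SVP in the gas phase for the chloro member, 16.1 kcal/mol, is higher than that for the methoxy member, 8.7 kcal/mol.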